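`CO[C:4](C)=[C:8]=O.COC(C[CH:7]=[O:9])OC`

Bonds to make and bonds to change, at C4, C8, C7 and O9, are all in this drawing: `CO[C:4](C)=[C:8]=O.COC(C[CH:7]=[O:9])OC>>COC(C[C@@H:7]1[C@:4](C)(OC)[C:8](=O)[O:9]1)OC`. The partner on the left is a ketene. Its end carbon, C4, carries a methyl group and a methoxy group and is double-bonded to the central carbon, C8, which carries the ketene oxygen. The partner on the right is an aldehyde. Its carbonyl carbon, C7, is double-bonded to O9 and bears one hydrogen and a methylene group, and that methylene group is joined to a carbon holding two methoxy groups. Two bonds form: C4-C7 joins the end carbon of the ketene to the aldehyde carbon, and C8-O9 joins the central carbon of the ketene to the aldehyde oxygen. C4-C8 drops to a single bond, and C7-O9 drops to a single bond. The product holds a new four-membered lactone ring. C4 now bears the methyl group, the methoxy group, C7 and C8; C7 keeps its hydrogen and is singly bonded to the ring oxygen O9; C8 is the carbonyl carbon of the lactone.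

A card (a summary in numbers, counted over reactions of one class) of this reaction's class rests on 43 reactions that we have computed ourselves; each is, as drawn, a [2+2] cycloaddition of a ketene with a carbonyl compound to a beta-lactone; they all pair dichloroketene, or a ketene with a methyl group and a further group on its end carbon, with an aliphatic aldehyde. The setting: electronic energy, ωB97M-V/def2-TZVP//B3LYP-D3(BJ)/def2-SVP, the gas phase; a barrier is measured from the separated molecules. On the card the middle eight tenths of the barriers run from 14.8 kcal/mol to 26.1 kcal/mol, around a median of 20.5 kcal/mol. With each member left out in turn, the median of the others misses its barrier by 3.4 kcal/mol on the mean and comes within two kcal/mol for 37% of them. The estimate for this reaction is 20.5 kcal/mol: the median of the members beside it. This reaction's own calculation finds a barrier of 18.8 kcal/mol. This reaction's barrier falls inside the span of eight of ten of the card's barriers. By 1.7 kcal/mol the estimate is too high: a miss smaller than the card's mean error, 3.4 kcal/mol. At the saddle point, C4-C7 spans 2.11 Å to 2.60 Å over the card's middle eight tenths, is estimated at 2.39 Å and calculated at 2.56 Å; C8-O9 spans 1.58 Å to 2.08 Å over the card's middle eight tenths, is estimated at 1.86 Å and calculated at 1.59 Å.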